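Student: When this nitrile sulfide adds to methyl acrylate, how high is the barrier, and how far does that number differ from one surrounding to the next?

Tutor: Begin with what sits on the reacting atoms in `Clc1ccc([C:8]#[N+:9][S-:5])cc1.COC(=O)[CH:7]=[CH2:4]>>COC(=O)[C@@H:7]1[S:5][N:9]=[C:8](c2ccc(Cl)cc2)[CH2:4]1`. On the left is a chain of three atoms, C8, N9 and S5. C8 carries a benzene ring with a chlorine para to it, and it is joined to N9 by a triple bond as drawn. N9 bears a formal plus charge and has only its two chain neighbours. S5 bears a formal minus charge and stands at the open end of the chain, with N9 as its one neighbour. The second partner brings two atoms joined by a double bond: C4 is a bare methylene end, and C7 carries one hydrogen and the methyl ester group. So there are two chain ends and two alkene ends to pair up. The product shows the pairing: C8, with its chlorinated ring, is bonded to the methylene carbon C4, and S5 is bonded to C7, the carbon with the ester group. Two bonds form, C8-C4 and S5-C7, and a ring closes. The product ring holds five atoms: S5, N9, C8, C4 and C7. The sulfur-nitrogen bond stays in place and becomes part of that ring. C4-C7 drops to a single bond, and C8-N9 goes from triple to double as drawn. Both formal charges are gone in the product. C7 ends up as a stereocentre, bonded to S5, C4, the ester group and a hydrogen. The ester group and the chlorinated ring keep all their bonds as drawn. The saddle point between these structures has the ester carbonyl group s-cis to the reacting C4-C7 double bond. How high does it stand?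

Energies are electronic, at B3LYP-D3(BJ)/def2-SVP; the barrier is counted from the complex of the two partners; each number in a solvent rests on single points at the gas-phase geometries and is set against the gas phase; 0.5 kcal/mol or less counts as about the same. The calculation gives this step a barrier of 11.8 kcal/mol in the gas phase. In the conductor-like model acetonitrile lowers the barrier by 0.9 kcal/mol and toluene lowers it by 0.5 kcal/mol: the second counts as about the same as in the gas phase. In SMD acetonitrile lowers the barrier by 1.2 kcal/mol and toluene lowers it by 0.6 kcal/mol. Which of the two continuum models is used, the conductor-like one or SMD, moves the barrier by no more than 0.5 kcal/mol for either solvent. The charges are IAO charges. The labelled atoms are, as drawn, C8, N9 and S5 of the chain on the chlorinated ring and C4 and C7 of the alkene: C8-C4 and S5-C7 form, C8-N9 goes from a triple to a double bond, and C4-C7 drops to a single bond. At the transition state the labelled atoms bear about as much charge, signs aside, as at the reactant end of the path. In every 100 steps computed alike whose labelled atoms bear about as much charge, signs aside, at the transition state, acetonitrile in the conductor-like model lowers the barrier in 51, raises it in 16 and leaves it about the same in 33: this step belongs to the 51 with the lower barrier; in SMD acetonitrile lowers this step's barrier.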